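Notes to self on the ring contraction `N[N:2]1CO[CH2:7][O:3][CH2:8]1>>N[N:2]1CO[CH2:7]1.[O:3]=[CH2:8]`. Start from what is drawn. The reactant `N[N:2]1CO[CH2:7][O:3][CH2:8]1` is a six-membered ring with one nitrogen and two oxygens, each ring heteroatom separated from the next by a methylene group. N2 is the ring nitrogen and carries an amino group outside the ring. C8 is a methylene group joined to N2 and O3. C7 is a methylene group joined to O3 and to the other ring oxygen. The products are the four-membered ring `NN1COC1` and formaldehyde, `C=O`.

Bond bookkeeping: C7-N2 forms. C7-O3 breaks and C8-N2 breaks. C8-O3 rises to a double bond, and that pair of atoms leaves as the small fragment. The reacting atoms N2, C7, O3 and C8 make a ring of four atoms at the transition state.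

What would one say from the structures alone? The forecaster reasoned that loss of O3 from C7 would leave a cationic carbon supported by the remaining ring oxygen. It therefore expected C7-O3 to change before C7-N2. The forecaster pictured N2 swinging over to C7 only afterwards, and it expected the fragment to depart in that same motion. From this it expected a path in two stages, a heterolytic stretch and then ring closure. The forecaster thought the step would cost energy overall, so it expected a late transition state. The barrier should be high in its view, since it reasoned that two single bonds are given up for one new bond in a small ring.

Now the calculation. Conventions, said once: energies are given in electronic energy at B3LYP-D3(BJ)/def2-SVP in the gas phase, unless something else is named, and a barrier is counted from the minimum at the reactant end of the path; bond orders are Wiberg bond orders in the IAO basis and charges are IAO charges.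

The top of the path comes up for inspection, with an eye on the three bonds at C7 and C8: at 42% of the stretch of the path in which the bonds change the electronic energy at B3LYP-D3(BJ)/def2-SVP in the gas phase is 80.7 kcal/mol above the minimum at the reactant end of the path, with C7-N2 at 1.95 Å (bond order 0.45), C7-O3 at 2.23 Å (0.31), C8-N2 at 1.54 Å (0.82). This point is the saddle point itself, and the climb to it comes out as a barrier of 80.7 kcal/mol in electronic energy above the minimum at the reactant end of the path at B3LYP-D3(BJ)/def2-SVP in the gas phase. A single-point refinement on the same geometry yields a barrier of 83.8 kcal/mol in electronic energy above the minimum at the reactant end of the path at ωB97M-V/def2-TZVP//B3LYP-D3(BJ)/def2-SVP in the gas phase. On the height, the blind forecast of 60.0 kcal/mol for the barrier in electronic energy above the minimum at the reactant end of the path at B3LYP-D3(BJ)/def2-SVP in the gas phase lies 20.7 kcal/mol under the calculated value.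

Where on the path does the saddle point sit? The blind forecast that the transition state would be late does not hold: judged by how far the bond changes have come, the transition state is central.

Next question: which of the two breaking bonds goes when? For these two the calculation settles it: along the path C8-N2 lags behind C7-O3. For the breaking bond at C7 against the forming one, the blind forecast that C7-O3 would change before C7-N2 along the path has the numbers leaning in its favour: the bond orders at the saddle point put C7-O3 ahead, though the lead is not wide enough on every measure for a firm call.

How many stages does the profile have? The forecast that the path would run in two stages does not hold: the path has a single stage.

Finally the product end, where the thing to look at is the closed four-membered ring and how far formaldehyde stands from N2: at 99% of the stretch of the path in which the bonds change the electronic energy at B3LYP-D3(BJ)/def2-SVP in the gas phase is 36.2 kcal/mol above the minimum at the reactant end of the path, with C7-N2 at 1.47 Å (bond order 0.96), C7-O3 at 2.79 Å (0.01), C8-N2 at 2.14 Å (0.22).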